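The bonds to be made in `O=C1CC[N+:3](=[CH2:1])[N-:6]1.C[C:5]#[C:2]c1ccccn1>>C[C:5]1=[C:2](c2ccccn2)[N:6]2C(=O)CC[N:3]2[CH2:1]1` are C1-C5 and N6-C2, and the multiple bonds that give way to them are C1-N3 and C5-C2. The step drawn here, read from left to right, is a 1,3-dipolar cycloaddition of an azomethine imine to an alkyne.

One molecule, `[CH2:1]=[N+:3]1CCC(=O)[N-:6]1`, is a five-membered ring built from N3, N6, two methylene carbons and a carbonyl carbon. Outside that ring, N3 carries the methylene end C1 through a double bond, and N3 bears the formal positive charge. N6, its neighbour in the ring, bears the formal negative charge and is also bonded to the carbonyl carbon. The other molecule, `C[C:5]#[C:2]c1ccccn1`, is an alkyne whose triple bond joins C5 and C2. C5 carries a methyl group. C2 carries a pyridine ring, attached through the ring carbon next to the pyridine nitrogen. C1-C5 links the methylene end to the carbon with the methyl group, and N6-C2 links the negatively charged nitrogen to the carbon with the pyridine ring. C1-N3 drops to a single bond, and C5-C2 drops to a double bond. The product, `C[C:5]1=[C:2](c2ccccn2)[N:6]2C(=O)CC[N:3]2[CH2:1]1`, has a new five-membered ring of C1, N3, N6, C2 and C5, fused to the old ring through the bond between the two nitrogens. C1 is now a ring methylene, N6 bears C2, and neither nitrogen bears a formal charge.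

One level throughout, B3LYP-D3(BJ)/def2-SVP, gas phase, geometries and harmonic frequencies included; in this class two molecules meet at the saddle point; each barrier is taken from the separated molecules. At absolute zero the vibrations still hold energy, the zero-point energy; its change up to the saddle point corrects the electronic barrier. +1.0 kcal/mol: that is the correction of this step, whose barrier is 4.1 kcal/mol in electronic energy and 5.1 kcal/mol with zero-point energy. +1.0 kcal/mol is the median correction over 392 of the class's steps, and +0.7 kcal/mol to +1.4 kcal/mol holds four in five of them; the step told here lies inside that range. With 1.0 kcal/mol added, the electronic barrier met the barrier with zero-point energy within 0.4 kcal/mol in at least four of five counted steps; the same serves for a further step of the class. Here: 5.1 kcal/mol by the sum, 5.1 kcal/mol by the calculation: 0.0 kcal/mol apart, inside the margin.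

How often such an estimate holds was counted on some computed cases of the class; for further cases it may hold less often.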